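In `CC[C:2]#[N+:3][N-:8]C` an ethyl group sits on C2 and a methyl group sits on N8, and C2 carries no other substituent. C2 is joined by a triple bond to N3, N3 is joined by a single bond to N8, and the formal charges stand as drawn: plus on N3, minus on N8. In `C=[C:4]=[CH2:1]` the three carbons form an unbroken chain with two double bonds, and C4, the inner carbon, is the atom that bears both. C1 is a methylene end with two hydrogens and no substituent, and the other end of the chain, unlabelled, is a second methylene group. The step as a whole reads `CC[C:2]#[N+:3][N-:8]C.C=[C:4]=[CH2:1]>>C=[C:4]1[C:2](CC)=[N:3][N:8](C)[CH2:1]1`. The step drawn here, read from left to right, is a 1,3-dipolar cycloaddition of a nitrile imine to an alkene. Of the two double bonds of the allene, the one between C4 and C1 is the one that reacts; the double bond from C4 to the unlabelled methylene group stands on both sides of the arrow. Two bonds form: C2-C4 joins the carbon end of the nitrile imine to the inner carbon of the allene, and N8-C1 joins the nitrogen end to the methylene end. No bond breaks. C4-C1 drops to a single bond, and the triple bond C2-N3 becomes a double bond. At the saddle point the reacting atoms C2, N3, N8, C1 and C4 form a ring of five atoms. The product is a neutral five-membered ring closed by the new bonds C2-C4 and N8-C1: C2 now bears the ethyl group and a double bond to N3, N8 bears the methyl group, C1 is a ring methylene, and C4 carries the exocyclic methylene group. Electronic energies in the gas phase, barriers from the separated molecules; both levels on geometries from B3LYP-D3(BJ)/def2-SVP. The barrier of this step: 10.9 kcal/mol at B3LYP/def2-SVP; 4.6 kcal/mol at B3LYP-D3(BJ)/def2-SVP; the move, -6.3 kcal/mol. The class's own record, 173 steps computed alike: a median move of -6.6 kcal/mol, eight of ten from -7.9 kcal/mol to -5.7 kcal/mol: this step lies inside that span. The barrier at B3LYP/def2-SVP with the class's median added came within 1.3 kcal/mol of the barrier at B3LYP-D3(BJ)/def2-SVP in eight of ten or more of these steps: allow for as much on a next step of the class. Held against this step: the sum, 4.3 kcal/mol, lies 0.3 kcal/mol from the barrier at B3LYP-D3(BJ)/def2-SVP, 4.6 kcal/mol: inside the allowance.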